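Let's begin with what all four paths share. You start from the same two molecules, the diene `Br[C:9]([CH:7]=[CH2:5])=[CH2:6]` and the aldehyde `CC/[CH:2]=[CH:1]/C=O`. The bromine sits on C9, and C5 and C6 are the two methylene ends of the diene. In the other partner, C1 carries the aldehyde group and C2 carries the ethyl group. On every path, C7-C9 rises to a double bond, C5-C7 drops to a single bond, C9-C6 drops to a single bond, and C2-C1 drops to a single bond. At each transition state the reacting atoms form a ring of six atoms, with the diene s-cis.

Where, then, is the fork? It lies in which ends join. On the meta paths, C5-C2 forms and C6-C1 forms, as in `Br[C:9]([CH:7]=[CH2:5])=[CH2:6].CC/[CH:2]=[CH:1]/C=O>>CC[C@@H:2]1[CH2:5][CH:7]=[C:9](Br)[CH2:6][C@H:1]1C=O`. On the para paths, C5-C1 forms and C6-C2 forms, as in `Br[C:9]([CH:7]=[CH2:5])=[CH2:6].CC/[CH:2]=[CH:1]/C=O>>CC[C@H:2]1[CH2:6][C:9](Br)=[CH:7][CH2:5][C@@H:1]1C=O`. Each pairing also goes by two names, exo and endo, and that gives you four paths. The exo meta path leads to `CC[C@@H]1CC=C(Br)C[C@H]1C=O`, the endo meta path leads to `CC[C@H]1CC=C(Br)C[C@@H]1C=O`, and both para paths lead to `CC[C@H]1CC(Br)=CC[C@@H]1C=O`. The meta products drawn here are mirror images, but the hand shown is arbitrary: each path, meta or para, gives both enantiomers of its product.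

A word on language before the questions. By bond order is meant the Wiberg bond order in the IAO basis, at B3LYP-D3(BJ)/def2-SVP. Now, what is open? Which of the two new bonds has come further at each transition state? What barrier does each path have? Do those barriers set the meta pairing apart from the para pairing?

Take the meta pairing in its exo form: C5-C2 has made 44% of its change in bond order at the transition state of the exo meta path, while C6-C1 has made 28% of its change in bond order. Now its endo form: C5-C2 has made 45% of its change in bond order at the transition state of the endo meta path, while C6-C1 has made 26% of its change in bond order. Turn to the para pairing, exo form, where the partners of C5 and C6 have swapped: C5-C1 has made 25% of its change in bond order at the transition state of the exo para path, while C6-C2 has made 47% of its change in bond order. And its endo form: C5-C1 has made 24% of its change in bond order at the transition state of the endo para path, while C6-C2 has made 46% of its change in bond order.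

How high is each barrier? You need one convention for that. Unless something else is named, an energy here is an electronic energy at ωB97M-V/def2-TZVP on geometries from B3LYP-D3(BJ)/def2-SVP in the gas phase, and a barrier is counted from the separated molecules. Set side by side, in rising order of the barrier in electronic energy above the separated molecules at ωB97M-V/def2-TZVP//B3LYP-D3(BJ)/def2-SVP in the gas phase: the exo para path, 18.4 kcal/mol, and the exo meta path, 19.0 kcal/mol, and the endo para path, 19.2 kcal/mol, and the endo meta path, 19.4 kcal/mol, about the same.

Can you name a winner from these barriers? The exo para path and the exo meta path lie too close to name a winner. For that pair, the barrier in electronic energy above the separated molecules at ωB97M-V/def2-TZVP//B3LYP-D3(BJ)/def2-SVP in the gas phase of the exo para path and that of the exo meta path lie 0.6 kcal/mol apart, which counts as about the same. What about the two para paths? The barrier in electronic energy above the separated molecules at ωB97M-V/def2-TZVP//B3LYP-D3(BJ)/def2-SVP in the gas phase of the exo para path and that of the endo para path lie 0.8 kcal/mol apart, which counts as about the same.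

What sets the transition states apart? Look again at the new bonds, one pairing at a time. On the meta paths, C5-C2 is further along than C6-C1 at the transition state of the exo meta path, and C5-C2 is further along than C6-C1 at the transition state of the endo meta path. On the para paths, C6-C2 is further along than C5-C1 at the transition state of the exo para path, and at the transition state of the endo para path, C5-C1 is less advanced than C6-C2.

What about synchronicity? The meta pairing shows a synchronicity of 0.77 at the transition state of the exo meta path and a synchronicity of 0.73 at the transition state of the endo meta path. The para pairing shows a synchronicity of 0.70 at the transition state of the exo para path and a synchronicity of 0.69 at the transition state of the endo para path.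

And where along the way do these saddle points stand? The transition state is early in all four paths.

That leaves the two sides of the reaction, reactants and products. What does the calculation give you for them? In rising order of the reaction energy in electronic energy between the separate, relaxed molecules of the two sides at ωB97M-V/def2-TZVP//B3LYP-D3(BJ)/def2-SVP in the gas phase: the endo para path, -44.0 kcal/mol, and the exo para path, -44.0 kcal/mol, and the endo meta path, -43.9 kcal/mol, and the exo meta path, -43.9 kcal/mol, about the same.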